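`O=C(C(F)F)[N:3]=[S@@:1](c1ccccc1)[CH2:6][CH3:7]`

The sulfur S1 in `[CH3:7][CH2:6][S@@:1](=[N:3]C(=O)C(F)F)c1ccccc1` carries three groups: a phenyl ring, an ethyl chain attached through C6, and the nitrogen N3. That nitrogen bears an acyl group whose carbonyl carbon holds a difluoromethyl end. Beside the sulfur stands the methylene carbon C6, and beside that stands the methyl carbon C7, one of whose hydrogens is H7. As drawn, with labels on the reacting atoms, the step is `O=C(C(F)F)[N:3]=[S@@:1](c1ccccc1)[CH2:6][CH3:7]>>[CH2:7]=[CH2:6].O=C(C(F)F)[NH:3][S:1]c1ccccc1`. Reading across the arrow, the bond H7-N3 forms, while H7-C7 and C6-S1 break, C7-C6 rises to a double bond, and S1-N3 drops to a single bond. The two carbons appear on the right as `C=C`, and the sulfur and nitrogen remain joined in `O=C(NSc1ccccc1)C(F)F`. The step drawn here, read from left to right, is a syn elimination of a sulfilimine over five centres, the nitrogen taking the beta hydrogen, giving an alkene and a sulfenamide.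

What does it cost to reach the saddle point of this step? And how far does that figure depend on the level at which the energy is taken? The saddle point and the minima on both sides were optimised at B3LYP-D3(BJ)/def2-SVP, and each further level named here is a single point on those geometries. The setting, unless another is named: electronic energy, B3LYP-D3(BJ)/def2-SVP, the gas phase; a barrier is measured from the reactant at its lowest located minimum. The geometry's own level gives the step a barrier of 23.0 kcal/mol at B3LYP-D3(BJ)/def2-SVP in the gas phase, in electronic energy, above the reactant at its lowest located minimum.

Four other levels stand beside it, taken one functional after another and, within a functional, one basis set after another. The opening single point assigns the step a barrier of 26.8 kcal/mol at B3LYP/6-31G(d)//B3LYP-D3(BJ)/def2-SVP in the gas phase, in electronic energy, above the reactant at its lowest located minimum. Next comes a barrier of 27.6 kcal/mol at ωB97X-D/def2-SVP//B3LYP-D3(BJ)/def2-SVP in the gas phase, in electronic energy, above the reactant at its lowest located minimum. The same functional on its other basis set shows a barrier of 33.0 kcal/mol at ωB97X-D/def2-TZVP//B3LYP-D3(BJ)/def2-SVP in the gas phase, in electronic energy, above the reactant at its lowest located minimum. The series closes with a barrier of 34.0 kcal/mol at ωB97M-V/def2-TZVP//B3LYP-D3(BJ)/def2-SVP in the gas phase, in electronic energy, above the reactant at its lowest located minimum.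

Does the balance between the two sides of the arrow depend on the level as well? The geometry's own level returns a reaction energy of 0.2 kcal/mol at B3LYP-D3(BJ)/def2-SVP in the gas phase, in electronic energy, between the separate, relaxed molecules of the two sides. The opening single point gives a reaction energy of -2.0 kcal/mol at B3LYP/6-31G(d)//B3LYP-D3(BJ)/def2-SVP in the gas phase, in electronic energy, between the separate, relaxed molecules of the two sides. Next comes a reaction energy of 0.0 kcal/mol at ωB97X-D/def2-SVP//B3LYP-D3(BJ)/def2-SVP in the gas phase, in electronic energy, between the separate, relaxed molecules of the two sides. The same functional on its other basis set shows a reaction energy of 4.4 kcal/mol at ωB97X-D/def2-TZVP//B3LYP-D3(BJ)/def2-SVP in the gas phase, in electronic energy, between the separate, relaxed molecules of the two sides. The series closes with a reaction energy of 4.7 kcal/mol at ωB97M-V/def2-TZVP//B3LYP-D3(BJ)/def2-SVP in the gas phase, in electronic energy, between the separate, relaxed molecules of the two sides.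

How large, then, is each departure of the barrier from the value at the geometry's own level? Each change of level has a sign and a size of its own, and the order of levels stays as before. For the opening single point, in electronic energy in the gas phase, the change from B3LYP-D3(BJ)/def2-SVP to B3LYP/6-31G(d)//B3LYP-D3(BJ)/def2-SVP raises the barrier, counted from the reactant at its lowest located minimum, by 3.8 kcal/mol. For the next level, in electronic energy in the gas phase, the change from B3LYP-D3(BJ)/def2-SVP to ωB97X-D/def2-SVP//B3LYP-D3(BJ)/def2-SVP raises the barrier, counted from the reactant at its lowest located minimum, by 4.6 kcal/mol. On the other basis set of that functional, in electronic energy in the gas phase, the change from B3LYP-D3(BJ)/def2-SVP to ωB97X-D/def2-TZVP//B3LYP-D3(BJ)/def2-SVP raises the barrier, counted from the reactant at its lowest located minimum, by 10.0 kcal/mol. Finally, in electronic energy in the gas phase, the change from B3LYP-D3(BJ)/def2-SVP to ωB97M-V/def2-TZVP//B3LYP-D3(BJ)/def2-SVP raises the barrier, counted from the reactant at its lowest located minimum, by 11.0 kcal/mol.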